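Start at the reactant end of the path, with `O=[c:9]1[o:7][n:4][c:6](-[c:5]2cccc(-c3ccco3)c2)[o:1]1`. Its five-membered ring runs through C9, O7, N4, C6 and O1, and O1 closes back onto C9. C9 also carries a carbonyl oxygen outside the ring. C6 carries a benzene ring through C5, and that benzene ring bears a furan ring in the meta position. The benzene ring and the furan ring stay as drawn on both sides.

The reaction as drawn is `O=[c:9]1[o:7][n:4][c:6](-[c:5]2cccc(-c3ccco3)c2)[o:1]1>>O=[C:9]=[O:7].c1coc(-c2ccc[c:5]([N:4]=[C:6]=[O:1])c2)c1`.

As drawn, from left to right, this step is a loss of carbon dioxide from a dioxazolone to an isocyanate (the Lossen type).

Reading the two sides against each other, C5-C6, N4-O7 and C9-O1 break, and C5-N4 forms. In `[O:1]=[C:6]=[N:4][c:5]1cccc(-c2ccco2)c1` C5 is bonded to N4, N4 to C6, and C6 to O1. In `O=[C:9]=[O:7]` C9 is bonded to O7 and to the carbonyl oxygen. Three things are open: how high the climb is, where the transition state lies on the path, and whether these four bonds change together or one after the other.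

For the climb, barriers are counted from the minimum at the reactant end of the path; unless something else is named they are given in electronic energy, in the gas phase, at B3LYP-D3(BJ)/def2-SVP. For the four bonds, bond orders are Wiberg bond orders in the IAO basis and charges are IAO charges. The path runs in one stage.

The atoms to watch are C5 and N4, along with the ring bonds N4-O7 and C9-O1. 1% into the stretch of the path in which the bonds change, the electronic energy at B3LYP-D3(BJ)/def2-SVP in the gas phase stands at 10.6 kcal/mol above the minimum at the reactant end of the path; C5-N4 is 2.40 Å long (bond order 0.01), C5-C6 is 1.50 Å long (0.99), N4-O7 is 1.46 Å long (0.95), C9-O1 is 1.48 Å long (0.87).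

Where on the path does the transition state lie? The transition state comes at 35% of the stretch of the path in which the bonds change.

How high does the climb go to reach that point? The calculation puts it at a barrier of 42.3 kcal/mol in electronic energy above the minimum at the reactant end of the path at B3LYP-D3(BJ)/def2-SVP in the gas phase. Beside it stands a barrier of 45.1 kcal/mol in electronic energy above the minimum at the reactant end of the path at ωB97M-V/def2-TZVP//B3LYP-D3(BJ)/def2-SVP in the gas phase.

How far have the bond changes come there? Judged by how far the bond changes have come, the transition state is central.

Do the four bonds change together or one after the other? Along the path N4-O7 changes before C5-N4, and along the path N4-O7 changes before C5-C6. For the other ring bond, along the path C5-N4 lags behind C9-O1, and along the path C9-O1 changes before C5-C6.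

And at the transition state itself, which bonds are further along? N4-O7 is further along than C5-N4 at the transition state, and C9-O1 is further along than C5-C6 at the transition state.

The atom to look at next is C5, with its bonds to N4 and C6. 75% into the stretch of the path in which the bonds change, the electronic energy at B3LYP-D3(BJ)/def2-SVP in the gas phase stands at 3.7 kcal/mol above the minimum at the reactant end of the path; C5-N4 is 1.57 Å long (bond order 0.78), C5-C6 is 1.79 Å long (0.27), N4-O7 is 2.55 Å long (0.00), C9-O1 is 2.46 Å long (0.02).

At 75% of that stretch the path is not yet at its end: the energy there lies 49.4 kcal/mol above the minimum at the product end of the path. The calculation gives a -45.7 kcal/mol reaction energy in electronic energy between the minima at the two ends of the path at B3LYP-D3(BJ)/def2-SVP in the gas phase.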